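Start with what sits on the reacting atoms in `COC[N:4]=[N+:6]=[N-:2].O=[N+]([O-])[C:1]1=[CH:9]CCC1>>COC[N:4]1[N:6]=[N:2][C@@:1]2([N+](=O)[O-])CCC[C@@H:9]12`. On the azide chain, N4 carries a methoxymethyl group, N2 at the other end carries no group, and N6 stands in the middle between them. On the alkene, C1 bears the nitro group and C9 bears one hydrogen. Both carbons belong to a five-membered ring, and each has a ring methylene group as its neighbour. Partner A is `COC[N:4]=[N+:6]=[N-:2]`, which bears N2, N4 and N6, and partner B is `O=[N+]([O-])[C:1]1=[CH:9]CCC1`, which bears C1 and C9.

As drawn, from left to right, this step is a 1,3-dipolar cycloaddition of an azide to an alkene.

Two bonds have to form: N4-C9 and N2-C1. C9-C1 drops to a single bond. N4-N6 drops to a single bond. The product carries a new five-membered ring with three nitrogens in it, fused to the old carbon ring. In the product C1 has four neighbours other than hydrogen, and C9 keeps its one hydrogen.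

From the structures alone, the forecaster reasoned that the nitro group on C1 would pull electron density out of the double bond and would make the remote carbon C9 the electrophilic end. The forecaster expected C1 to lag, since C1 would become quaternary and would carry the nitro group. It expected N4-C9 to be further along than N2-C1 at the transition state, with N4-C9 clearly shorter. The forecaster reasoned that the nitro group would help with the barrier. It also reasoned that the cyclic trisubstituted alkene and the terminal nitrogen on the nitro carbon would not fully exploit the best orbital match, but it was mistaken about this orientation, which gives the best match by joining the azide's nucleophilic end, N4, to the electrophilic C9.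

How long are the two forming bonds at the saddle point? The optimised structure has 2.07 Å for N4-C9 and 2.25 Å for N2-C1 at the transition state. The forecast of 2.15 Å for N4-C9 turned out 0.08 Å too long, which counts as a hit. As to the partner bond, the forecast of 2.40 Å for N2-C1 turned out 0.15 Å too long, which counts as a hit. The end of the path has an N4-C9 distance of 1.47 Å at the product end of the path and an N2-C1 distance of 1.49 Å.

Distances alone leave open how far each bond has come. By bond order is meant the Wiberg bond order in the IAO basis, by charge the IAO charge, at B3LYP-D3(BJ)/def2-SVP. On this measure the saddle point carries an N4-C9 bond order of 0.37 at the transition state and an N2-C1 bond order of 0.28. N4-C9 has made 38% of its change in bond order, and N2-C1 has made 28% of its change in bond order. The structure has a synchronicity of 0.85 at the transition state. The blind forecast that N4-C9 would be further along than N2-C1 at the transition state has the numbers leaning in its favour: they put N4-C9 ahead, though not by enough on every measure for a firm call.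

Where does the saddle point lie between the two ends? The saddle point is early, and on average the two forming bonds stand at 33% of their change in bond order at the transition state. Along the path the bonds change in one stage.

Which partner gives electrons? Partner A has given up 0.05 e of charge at the transition state, and partner B has taken up 0.05 e of charge at the transition state. The orbitals read the same way round: the gap from the HOMO of partner A to the LUMO of partner B at B3LYP-D3(BJ)/def2-SVP, 4.9 eV, is smaller than the gap from the HOMO of partner B to the LUMO of partner A at B3LYP-D3(BJ)/def2-SVP, 6.8 eV.

That leaves the height of the step and where it ends. Unless something else is named, an energy here is a free energy (harmonic, 1 atm) at ωB97M-V/def2-TZVP on geometries from B3LYP-D3(BJ)/def2-SVP in the gas phase and a barrier is counted from the complex of the two partners. The calculation gives a barrier of 23.2 kcal/mol above the complex of the two partners, in free energy (harmonic, 1 atm) at ωB97M-V/def2-TZVP//B3LYP-D3(BJ)/def2-SVP in the gas phase. The blind forecast of 28.0 kcal/mol for the barrier in free energy (harmonic, 1 atm) above the complex of the two partners at ωB97M-V/def2-TZVP//B3LYP-D3(BJ)/def2-SVP in the gas phase turned out 4.8 kcal/mol too high. The step closes with a reaction energy that comes to -20.5 kcal/mol between the minima at the two ends of the path, in free energy (harmonic, 1 atm) at ωB97M-V/def2-TZVP//B3LYP-D3(BJ)/def2-SVP in the gas phase.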